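`CC(=O)N(C)[C:7]1=[C:2](Cl)[C:6](=[O:3])[C:10](=[O:4])[O:9]1>>CC(=O)N(C)[C:7]([C:2](Cl)=[C:6]=[O:3])=[O:9].[C-:10]#[O+:4]`

`CC(C)[C:7]1=[C:2](Cl)[C:6](=[O:3])[C:10](=[O:4])[O:9]1>>CC(C)[C:7]([C:2](Cl)=[C:6]=[O:3])=[O:9].[C-:10]#[O+:4]`

The two reactions shown share their class: either one, taken from left to right as drawn, is a loss of carbon monoxide from a furan-2,3-dione to an alpha-oxoketene.

Both the acetyl(methyl)amino member and the isopropyl member have one molecule on the left-hand side: a five-membered ring of O9, C7, C2, C6 and C10, with chlorine on C2, O3 on C6 and O4 on C10. Both have two molecules on the right-hand side: carbon monoxide, made up of C10 and O4, and an open-chain alpha-oxoketene, in which O9 is the carbonyl oxygen on C7 and O3 the ketene oxygen on C6. Two bonds of the ring are gone on the right-hand side, O9-C10 and C10-C6. O9-C7 rises to a double bond, and C6-C2 rises to a double bond. C2-C7 drops to a single bond. C10-O4, a double bond on the left-hand side, is the triple bond of carbon monoxide on the right-hand side. The one group that is changed stands on C7 on both sides: in the acetyl(methyl)amino member it is the acetyl(methyl)amino group, bonded through its nitrogen, and in the isopropyl member the isopropyl group, bonded through its central carbon. C7 is itself an atom whose bonds change, and it lies next to O9, an end of the broken O9-C10 bond.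

The four numbers rest on the structures optimised at B3LYP-D3(BJ)/def2-SVP, on which the harmonic frequencies are computed at the same level; reaction energies are ranked with their signs, the more negative being the lower, and not ranked at 1.0 kcal/mol or less apart; for both members the reaction energy is taken between the separate, relaxed molecules of the two sides, right-hand side less left-hand side; the four reaction energies are computed at B3LYP-D3(BJ)/def2-SVP for the gas phase; each free energy is that of ideal gases at 1 atm and 298.15 K; two product molecules have more free motion than the one reactant had, and only the free energy counts that gain of entropy.

Taken in electronic energy, the reaction energy is 21.4 kcal/mol in the acetyl(methyl)amino member's case and 25.3 kcal/mol in the isopropyl member's; the difference comes to 3.9 kcal/mol, and the lower value belongs to the acetyl(methyl)amino member.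

In free energy the acetyl(methyl)amino member shows a reaction energy of 6.1 kcal/mol, the isopropyl member one of 10.2 kcal/mol: the acetyl(methyl)amino member is lower in reaction energy by 4.1 kcal/mol.

The isopropyl member's reaction energy less the acetyl(methyl)amino member's equals the energy of an exchange on paper, in which the isopropyl member's reaction runs forwards and the acetyl(methyl)amino member's backwards.

From electronic energy to free energy, -15.3 kcal/mol is the shift of the acetyl(methyl)amino member's reaction energy and -15.1 kcal/mol that of the isopropyl member's; the difference was +3.9 kcal/mol and becomes +4.1 kcal/mol: a change of 0.2 kcal/mol.

From 281 reactions of this class 387 pairs were formed and counted: signs aside, the median is 15.7 kcal/mol for a reaction energy's shift and 0.3 kcal/mol for a difference's change, and 0.6 kcal/mol bounds the change in eight pairs out of ten; a lower member is named in electronic energy in 227 pairs; in free energy that member stays lower in 219, gives way in none, and the call is too close in 8; the pairs counted for the class include this pair.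

If a further pair from the class is to be judged, the difference in free energy can be put equal to the one in electronic energy, a rule that is off by 0.6 kcal/mol or less eight times out of ten; in 219 of the 227 ranked pairs the lower member stays the same; single reaction energies are shifted at least twice as much, 15.7 kcal/mol against 0.3 kcal/mol in the median; the 0.6 kcal/mol reflects how the differences scatter, not how accurate the harmonic treatment is.

Carried over unchanged, this pair's difference would be off by 0.2 kcal/mol, within the 0.6 kcal/mol allowed; and the acetyl(methyl)amino member keeps the lower reaction energy from electronic energy to free energy.

How often such an estimate holds was counted on some computed cases of the class; for further cases it may hold less often.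

With the geometries unchanged, a better level, ωB97M-V/def2-TZVP, gives electronic reaction energies of +13.4 kcal/mol for the acetyl(methyl)amino member and +19.0 kcal/mol for the isopropyl member.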